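Let us begin with the drawing, `C/[C:8](O)=[C:1](/C)[N:2](N)[CH:3]=O>>C[C:8](O)([CH:3]=O)/[C:1](C)=[N:2]/N`. What sits on the reacting atoms? C8 carries a methyl group and a hydroxyl group and is drawn with a double bond to C1. C1 carries a methyl group of its own and a single bond to N2. N2 holds an amino group and the formyl carbon C3, whose oxygen and hydrogen travel with it. You have, then, the reactant `C/C(O)=C(/C)N(N)C=O`, with four labelled atoms in a row.

What has to change to reach the product `C/[C:1](=[N:2]\N)[C:8](C)(O)[CH:3]=O`? Read the two sides against each other. The formyl group leaves nitrogen and ends on carbon: N2-C3 breaks, and C8-C3 forms. In the same step N2-C1 rises to a double bond, and C1-C8 drops to a single bond. C8 ends with four different neighbours: methyl, hydroxyl, formyl and C1. One bond forms and one bond breaks; the other two only change their order. At the saddle point the reacting atoms C8, C1, N2 and C3 form a ring of four atoms.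

Now you need an energy, and with it a convention, which I state once: barriers are counted from the minimum at the reactant end of the path; unless something else is named they are given in electronic energy, in the gas phase, at B3LYP-D3(BJ)/def2-SVP. The saddle point and the minima on both sides were optimised at that level, and every other level enters as a single point on those geometries.

Here are the open questions. How high is the climb for this formyl shift? By how much does the answer differ when you take another level on the same set of geometries? And which way does each difference go?

Take the differences before the barriers themselves, level by level. Start with the same basis set and the version without the dispersion term: set against B3LYP-D3(BJ)/def2-SVP, B3LYP/def2-SVP//B3LYP-D3(BJ)/def2-SVP moves the barrier, counted from the minimum at the reactant end of the path, by 0.3 kcal/mol, which counts as about the same, both in electronic energy in the gas phase. What about the next level on the list? There, set against B3LYP-D3(BJ)/def2-SVP, M06-2X/def2-TZVP//B3LYP-D3(BJ)/def2-SVP lowers the barrier, counted from the minimum at the reactant end of the path, by 2.6 kcal/mol, both in electronic energy in the gas phase. One level remains, and for it the calculation finds that, set against B3LYP-D3(BJ)/def2-SVP, ωB97M-V/def2-TZVP//B3LYP-D3(BJ)/def2-SVP lowers the barrier, counted from the minimum at the reactant end of the path, by 2.3 kcal/mol, both in electronic energy in the gas phase.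

With the differences in hand you can read the barriers in that order: on the geometries optimised at B3LYP-D3(BJ)/def2-SVP, the saddle point's and those of the minima on both sides, the barrier in electronic energy above the minimum at the reactant end of the path in the gas phase comes to 61.7 kcal/mol at B3LYP-D3(BJ)/def2-SVP, 62.0 kcal/mol at B3LYP/def2-SVP, 59.1 kcal/mol at M06-2X/def2-TZVP and 59.5 kcal/mol at ωB97M-V/def2-TZVP.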